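The forecaster could see the two structures, the bonds that change, the level, the medium and what was being asked. It could see no number of the calculation: no energy, no distance, no charge.

This is what lay in front of it: `C[S:9]Cc1cccc(C(F)(F)F)c1.C[CH2:3][Br:6]>>C[S@+:9](Cc1cccc(C(F)(F)F)c1)[CH2:3]C.[Br-:6]`. The step drawn here, read from left to right, is a bimolecular alkylation of a sulfide by an alkyl halide to a sulfonium salt. Partner A is `C[S:9]Cc1cccc(C(F)(F)F)c1`, which bears S9, and partner B is `C[CH2:3][Br:6]`, which bears C3 and Br6.

S9 in partner A carries two carbon groups, a methyl group and a benzyl group. The ring of that benzyl group carries a trifluoromethyl group meta to the methylene link. Partner B is a two-carbon chain, and C3 is its methylene end, bearing a methyl group and Br6. On the right of the arrow S9 holds three carbon groups and a positive charge, and Br6 stands apart as bromide with a negative charge. S9-C3 forms and C3-Br6 breaks, so C3 changes partner in this step. The ring and its trifluoromethyl group stay as drawn on both sides of the arrow.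

The forecaster reasoned that S9 would come at C3 from the side opposite Br6. It thought the benzyl substituent would make the sulfur less donating. It reasoned that the trifluoromethyl group would draw electron density away and weaken S9 somewhat. The forecaster judged that the methyl group next to C3 would raise the barrier a bit. The forecaster inferred its figure for the barrier from these handicaps set against what a sulfur attacker on an alkyl bromide should need in a polar medium. It reasoned that bromide would be a good leaving group and that the sulfonium ion would be a fairly stable cation. The forecaster concluded that the transition state should be central. It expected C3-Br6 to be stretched without extreme lengthening, and it expected S9-C3 to be still long, at the same distance.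

Now the calculation. In the calculation, the path runs in one stage.

The bond to bromine is a good place to start on the geometry. The optimised structures have C3-Br6 at 1.99 Å at the reactant end of the path and C3-Br6 at 2.59 Å at the transition state. The forecast of 2.45 Å for C3-Br6 came out 0.14 Å too short, which counts as a hit.

On the sulfur side the structures give S9-C3 at 2.50 Å and S9-C3 at 1.83 Å at the product end of the path. The blind forecast of 2.45 Å for S9-C3 at the transition state came out 0.05 Å too short, which counts as a hit.

How far have the two bonds come at that point? By bond order is meant the Wiberg bond order in the IAO basis, by charge the IAO charge, at B3LYP-D3(BJ)/ma-def2-SVP (with p functions on hydrogen). The saddle point carries a bond order of 0.39 for S9-C3 at the transition state and a bond order of 0.41 for C3-Br6. S9-C3 stands at 41% of its change in bond order, and C3-Br6 stands at 57% of its change in bond order. On average the two forming and breaking bonds stand at 49% of their change in bond order. The blind forecast that the transition state would be central holds: the transition state is central.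

Which way does the charge travel between the two molecules? On the orbitals, the gap from the HOMO of partner A to the LUMO of partner B at B3LYP-D3(BJ)/ma-def2-SVP (with p functions on hydrogen), 5.8 eV, is smaller than the gap from the HOMO of partner B to the LUMO of partner A at B3LYP-D3(BJ)/ma-def2-SVP (with p functions on hydrogen), 6.6 eV. The charge on the sulfur runs from 0.05 e on S9 at the reactant end of the path to 0.27 e on S9 at the transition state. The bromine shows -0.15 e on Br6 at the reactant end of the path and -0.67 e on Br6 at the transition state. The carbon in the middle has -0.23 e on C3 at the reactant end of the path and -0.11 e on C3 at the transition state. Counted by molecule, partner A has given up 0.32 e of charge at the transition state, and partner B has taken up 0.32 e of charge at the transition state.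

What remains is the energy. What follows is electronic energy at PBE0-D3(BJ)/def2-TZVP on geometries from B3LYP-D3(BJ)/ma-def2-SVP (with p functions on hydrogen) in a conductor-like polarizable continuum model of acetonitrile wherever nothing else is named, with each barrier counted from the complex of the two partners; the geometries were optimised in that medium too. For the whole step the calculation has a reaction energy in electronic energy between the minima at the two ends of the path at PBE0-D3(BJ)/def2-TZVP//B3LYP-D3(BJ)/ma-def2-SVP (with p functions on hydrogen) in a conductor-like polarizable continuum model of acetonitrile that comes to -8.4 kcal/mol.

What does the surrounding medium do to the climb? Going from the gas phase to a conductor-like polarizable continuum model of dichloromethane at B3LYP-D3(BJ)/ma-def2-SVP (with p functions on hydrogen), both on the geometries optimised in a conductor-like polarizable continuum model of acetonitrile, in electronic energy, lowers the barrier, counted from the complex of the two partners, by 10.6 kcal/mol. Going from the gas phase to a conductor-like polarizable continuum model of acetonitrile at B3LYP-D3(BJ)/ma-def2-SVP (with p functions on hydrogen), both on the geometries optimised in a conductor-like polarizable continuum model of acetonitrile, in electronic energy, lowers the barrier, counted from the complex of the two partners, by 12.1 kcal/mol. Going from the gas phase to a conductor-like polarizable continuum model of water at B3LYP-D3(BJ)/ma-def2-SVP (with p functions on hydrogen), both on the geometries optimised in a conductor-like polarizable continuum model of acetonitrile, in electronic energy, lowers the barrier, counted from the complex of the two partners, by 12.4 kcal/mol.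

The height of the climb itself comes next. Keeping the structures of the saddle point and of the minima on both sides as B3LYP-D3(BJ)/ma-def2-SVP (with p functions on hydrogen) gave them, the barrier in electronic energy above the complex of the two partners in a conductor-like polarizable continuum model of acetonitrile is 17.3 kcal/mol at B3LYP-D3(BJ)/ma-def2-SVP (with p functions on hydrogen), 17.2 kcal/mol at B3LYP-D3(BJ)/def2-TZVP, 23.2 kcal/mol at M06-2X/def2-TZVP, 23.4 kcal/mol at ωB97M-V/def2-TZVP and 20.2 kcal/mol at PBE0-D3(BJ)/def2-TZVP. The blind forecast of 22.0 kcal/mol for the barrier in electronic energy above the complex of the two partners at PBE0-D3(BJ)/def2-TZVP//B3LYP-D3(BJ)/ma-def2-SVP (with p functions on hydrogen) in a conductor-like polarizable continuum model of acetonitrile came out 1.8 kcal/mol too high, which counts as a hit.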